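`O=[C:2]([N:1]=[N+:9]=[N-:3])[C:7]1(c2cc(F)cc(F)c2)CC1>>[N:3]#[N:9].O=[C:2]=[N:1][C:7]1(c2cc(F)cc(F)c2)CC1`

`O=[C:2]([N:1]=[N+:9]=[N-:3])[C:7]1(c2ccccc2Cl)CC1>>[N:3]#[N:9].O=[C:2]=[N:1][C:7]1(c2ccccc2Cl)CC1`

As drawn, from left to right, either reaction is a Curtius rearrangement.

The 3,5-difluorophenyl member and the 2-chlorophenyl member share one reacting core. Each starts from an acyl azide in which the carbonyl carbon C2 is bonded to the oxygen atom, to the azide chain through N1, and to the quaternary carbon C7. The azide chain runs from N1 through the central nitrogen N9 to the terminal nitrogen N3. C7 is a member of a cyclopropane ring and also carries an aryl group. That ring has three carbon atoms and stays intact as drawn. In both reactions C7-N1 forms, while C7-C2 and N1-N9 break. C2-N1 rises to a double bond, and N9-N3 rises to a triple bond. The products are dinitrogen, made up of N9 and N3, and an isocyanate in which N1 links C2 to C7 and the oxygen atom remains on C2. The one group that differs is the aryl group, which stands directly on C7, an atom that gains one bond and loses another. In the 3,5-difluorophenyl member, this group is a phenyl ring with a fluorine atom at each of the two positions meta to C7. In the 2-chlorophenyl member, it is a phenyl ring with a single chlorine atom at a position ortho to C7.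

One set of geometries, from B3LYP-D3(BJ)/def2-SVP, serves both kinds of energy, and the harmonic frequencies come from there too; the barriers are given at B3LYP-D3(BJ)/def2-SVP, in the gas phase, all of them; no lower barrier is named where the two lie within 1.0 kcal/mol; the zero of both barriers is the reactant at its lowest located minimum; zero-point-corrected means that the zero-point energy of the harmonic vibrations is added to the electronic energy. For the 3,5-difluorophenyl member the barrier in electronic energy is 38.5 kcal/mol, for the 2-chlorophenyl member it is 40.0 kcal/mol, a gap of 1.5 kcal/mol with the 3,5-difluorophenyl member as the lower. In the zero-point-corrected energy the barrier is 35.5 kcal/mol for the 3,5-difluorophenyl member and 36.9 kcal/mol for the 2-chlorophenyl member, a gap of 1.4 kcal/mol with the 3,5-difluorophenyl member as the lower. With the change of the kind of energy the 3,5-difluorophenyl member's barrier moves by -3.0 kcal/mol and the 2-chlorophenyl member's by -3.1 kcal/mol: the gap (the 2-chlorophenyl member's barrier less the 3,5-difluorophenyl member's) goes from +1.5 kcal/mol to +1.4 kcal/mol and so moves by 0.1 kcal/mol. For the 297 pairs counted in this class, which 203 reactions make up, a single barrier moves by a median of 3.0 kcal/mol, the gap of a pair by a median of 0.1 kcal/mol, signs left aside; eight of ten gaps stay within 0.2 kcal/mol; counted over the 146 pairs whose gap is called in electronic energy: the same order in the zero-point-corrected energy in 141, the other order in none, too close to call in 5; this pair is one of those counted. Where a further pair of the class comes in, the gap in the zero-point-corrected energy is usually found within 0.2 kcal/mol of the gap in electronic energy; against a gap's 0.1 kcal/mol, a barrier's own median move is 3.0 kcal/mol: twice as much or more; none of these numbers says how accurate the harmonic treatment is. The gap of this pair moves by 0.1 kcal/mol, which lies within the 0.2 kcal/mol that covers eight cases of ten; the pair's order holds: the 3,5-difluorophenyl member has the lower barrier in electronic energy and in the zero-point-corrected energy.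

How often such an estimate holds was counted on some computed cases of the class; for further cases it may hold less often.

The electronic barriers are better taken from ωB97M-V/def2-TZVP, which on the same geometries gives 30.7 kcal/mol for the 3,5-difluorophenyl member and 32.2 kcal/mol for the 2-chlorophenyl member.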